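`c1ccc([C@H:4]2[CH:8]=[CH:6][CH2:1][N:2]=[N:3]2)nc1`

The ring of the reactant carries one substituent: C4 bears a pyridine ring, joined through the carbon next to the pyridine nitrogen, and one hydrogen, while C1, on the far side of the two ring nitrogens, is a methylene with two hydrogens. The reaction as drawn is `c1ccc([C@H:4]2[CH:8]=[CH:6][CH2:1][N:2]=[N:3]2)nc1>>c1ccc(/[CH:4]=[CH:8]/[CH:6]=[CH2:1])nc1.[N:3]#[N:2]`.

The step drawn here, read from left to right, is a retro-Diels-Alder loss of dinitrogen from a 3,6-dihydropyridazine to a diene.

The reactant is a six-membered ring whose atoms run C4, C8, C6, C1, N2, N3 and back to C4. It holds two double bonds, C8-C6 between carbons and N2-N3 between nitrogens, and these lie opposite each other in the ring. C4 and C1 are the two saturated ring carbons: C4 is bonded to N3 and C8, and C1 to N2 and C6. C8 and C6 each carry one hydrogen. C4 is a stereocentre as drawn. None of the pyridine atoms carries a reaction label.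

Two bonds break, C4-N3 and C1-N2, and these are the two links between the nitrogen pair and the carbon framework. The four remaining changes are changes of order: C8-C6 drops to a single bond, C4-C8 rises to a double bond, C6-C1 rises to a double bond, and N2-N3 rises to a triple bond. N2 and N3 leave as dinitrogen. The carbon product is an open chain of four carbons with two new double bonds. C4 has lost its stereocentre and bears the pyridine ring and one hydrogen at a trans double bond to C8, and C1 ends the chain as a methylene.

On geometries from B3LYP-D3(BJ)/def2-SVP throughout: electronic energies in the gas phase, with barriers from the reactant at its lowest located minimum. The barrier of this step: 9.1 kcal/mol at M06-2X/def2-TZVP; 10.5 kcal/mol at ωB97M-V/def2-TZVP; the move, +1.4 kcal/mol. For that change the class's median is +1.1 kcal/mol over 326 steps computed alike; eight of ten lie between +0.9 kcal/mol and +1.5 kcal/mol; this step lies inside that span. A next step of this class computed alike: its barrier at M06-2X/def2-TZVP plus the class's median, give or take 0.4 kcal/mol, is what to expect at ωB97M-V/def2-TZVP: it held in eight of ten or more of these steps. Tried on this step: 10.2 kcal/mol expected, 10.5 kcal/mol found at ωB97M-V/def2-TZVP: off by 0.3 kcal/mol, inside the allowance.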